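`C[B:4](C)[C@H:3]1[CH:9]=[CH:5][CH:1]=[C:7]1c1c(F)c(F)c(F)c(F)c1F`

Which bond is made and which is broken, B4-C9 or B4-C3, in this reaction: `C[B:4](C)[C@H:3]1[CH:9]=[CH:5][CH:1]=[C:7]1c1c(F)c(F)c(F)c(F)c1F>>C[B:4](C)[C@@H:9]1[CH:3]=[C:7](c2c(F)c(F)c(F)c(F)c2F)[CH:1]=[CH:5]1`?

The step drawn here, read from left to right, is a [1,5]-sigmatropic shift of a boryl group around a cyclopentadiene ring.

What is the reactant? It is `C[B:4](C)[C@H:3]1[CH:9]=[CH:5][CH:1]=[C:7]1c1c(F)c(F)c(F)c(F)c1F`, a five-membered ring of carbon atoms, which runs from C3 through C9, C5, C1 and C7 and closes back to C3. Two double bonds stand in this ring, C9-C5 and C1-C7, and the single bond C5-C1 joins them.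

What sits on the ring atoms? C3 has four single-bonded neighbours: a hydrogen, the boron atom B4, and the ring atoms C9 and C7. B4 carries two methyl groups beside C3, which gives it three neighbours in all. C7 carries a pentafluorophenyl group, with fluorine on all five free positions of that benzene ring. C9, C5 and C1 each carry one hydrogen.

Where does the boron atom go? B4-C9 forms and B4-C3 breaks: one bond is made and one is broken. C9 is the neighbour of C3 that carries a hydrogen, while the other neighbour, C7, carries the pentafluorophenyl group. The two methyl groups stay on B4 in the same step.

What becomes of the ring bonds? C3-C7 rises to a double bond, and C5-C1 rises to a double bond. C9-C5 drops to a single bond, and C1-C7 drops to a single bond.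

What is new in the product? In `C[B:4](C)[C@H:9]1[CH:5]=[CH:1][C:7](c2c(F)c(F)c(F)c(F)c2F)=[CH:3]1`, C9 now bears the dimethylboryl group and a hydrogen, and C3 bears a hydrogen alone. The pentafluorophenyl group stays on C7, which now has its double bond to C3.

B3LYP-D3(BJ)/def2-SVP for energies, geometries and harmonic frequencies alike, an ideal gas at 298.15 K and 1 atm; in this class one molecule passes through the saddle point, and barriers count from the reactant at its lowest located minimum. From electronic to Gibbs free energy a barrier adds three changes: zero-point energy, thermal enthalpy, and entropy times minus the temperature. This reaction's barrier: 6.4 kcal/mol in electronic energy, 7.0 kcal/mol in free energy; the correction is +0.6 kcal/mol. By itself the entropy term is +1.3 kcal/mol: on one molecule's way to the saddle point, translation and nearly all rotation stay as they were. In the 46 reactions counted for this class the median correction is +0.8 kcal/mol, four in five from +0.3 kcal/mol to +1.2 kcal/mol; here it lies inside that range. What to try on a further reaction of the class: add 0.8 kcal/mol, allow a margin of 0.5 kcal/mol; at least four cases in five stayed inside that. Here: 7.2 kcal/mol by the sum, 7.0 kcal/mol by the calculation: 0.2 kcal/mol apart, inside the margin.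

How often such an estimate holds was counted on some computed cases of the class; for further cases it may hold less often.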